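`C[C:1](=[CH2:8])[CH-:3][N+:2](c1ccco1)=[CH2:5]`

C5-C8 is the one bond that has to be made, and nothing has to be broken outright. Here is the step as drawn: `C[C:1](=[CH2:8])[CH-:3][N+:2](c1ccco1)=[CH2:5]>>C[C:1]1=[CH:3][N:2](c2ccco2)[CH2:5][CH2:8]1`. The step drawn here, read from left to right, is a 1,5-electrocyclisation of a C-vinyl azomethine ylide.

On the left, `[CH2:8]=[C:1](C)[CH-:3][N+:2](=[CH2:5])c1ccco1` carries a positive charge on N2 and a negative charge on C3. C5 is a methylene end double-bonded to N2. C8 is a methylene end double-bonded to C1, and C1 also bears the methyl group. C3 stands between C1 and N2, and N2 also holds the furan ring. The chain therefore runs C5, N2, C3, C1, C8, and its two methylene ends are the atoms that get joined.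

On the right, `C[C:1]1=[CH:3][N:2](c2ccco2)[CH2:5][CH2:8]1` is neutral as drawn and holds a five-membered ring with the nitrogen in it. C5-C8 closes that ring, which runs N2, C3, C1, C8, C5 and back to N2. In the drawing, N2-C5 drops to a single bond, C1-C8 drops to a single bond, and C3-C1 rises to a double bond. C5 and C8 each carry two hydrogens on both sides of the arrow, and the furan ring is drawn the same on both sides.

That is all a drawing can tell me. As someone who plans reactions, I want to know how high the climb is, where its top lies, and how much of the new bond exists there.

For numbers I go to the calculation, and what follows is electronic energy at B3LYP-D3(BJ)/def2-SVP in the gas phase, with each barrier counted from the minimum at the reactant end of the path, wherever nothing else is named. Also, by bond order is meant the Wiberg bond order in the IAO basis.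

Look at C5 and C8, the two ends of the chain: at 2% of the stretch of the path in which the bonds change, the electronic energy at B3LYP-D3(BJ)/def2-SVP in the gas phase is 3.2 kcal/mol above the minimum at the reactant end of the path, with C5-C8 at 2.91 Å (bond order 0.22).

Where does the transition state lie? The transition state is reached at 36% of the stretch of the path in which the bonds change.

How high is the climb to it? The climb comes out as a barrier of 6.3 kcal/mol in electronic energy above the minimum at the reactant end of the path at B3LYP-D3(BJ)/def2-SVP in the gas phase, next to a barrier of 6.3 kcal/mol in electronic energy above the minimum at the reactant end of the path at ωB97M-V/def2-TZVP//B3LYP-D3(BJ)/def2-SVP in the gas phase.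

How far has the new bond C5-C8 got at that top? At the transition state the forming bond stands at 28% of its change in bond order; under 40% counts as early and over 60% as late, so it is early; the per cent of the stretch measures something else, the place on the way.

And where on the way does C5-C8 reach its midpoint? C5-C8 is half changed at 52% of the stretch of the path in which the bonds change.

Back to C5 and C8 once more: at 75% of the stretch of the path in which the bonds change, the electronic energy at B3LYP-D3(BJ)/def2-SVP in the gas phase is 10.1 kcal/mol below the minimum at the reactant end of the path, with C5-C8 at 2.05 Å (bond order 0.83).

The path goes on beyond the point at 75% of that stretch: the energy there is still 38.0 kcal/mol above the minimum at the product end of the path. The step as a whole has a reaction energy of -48.1 kcal/mol in electronic energy between the minima at the two ends of the path at B3LYP-D3(BJ)/def2-SVP in the gas phase.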